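I begin with the drawing: `COC(=O)c1ccc([C@@:8]2(C(F)(F)F)[CH2:2][C:5](=O)[O:6]2)cc1>>COC(=O)c1ccc([C:8](C(F)(F)F)=[CH2:2])cc1.O=[C:5]=[O:6]`.

The forecaster pictured the four-membered ring coming apart in one uneven motion. As drawn, from left to right, this step is a loss of carbon dioxide from a beta-lactone ([2+2] cycloreversion to an alkene).

I read the reactant now. It holds a four-membered ring. The ring runs through C8, C2, C5 and O6. C8 bears the trifluoromethyl group and an aryl ring, and that aryl ring carries an ester group in the para position. C2 is a plain methylene. C5 bears the carbonyl oxygen. The drawing settles what has to change. C2-C5 breaks and C8-O6 breaks. C2-C8 rises to a double bond, and O6-C5 rises to a double bond in the carbon dioxide. That much is certain from the structures alone.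

Next I follow the forecaster through the substituents on C8. The forecaster reasoned that breaking C8-O6 would put positive charge on C8, where the aryl ring could spread it. It expected the para ester and the trifluoromethyl group to work against that charge. The forecaster judged that charge on the methylene carbon C2 would have no stabilisation at all. The forecaster concluded that the carbon-oxygen bond should stretch further than the carbon-carbon bond at the transition state, and that the trifluoromethyl group should keep this gap moderate. Both bonds should then be roughly midway to dissociation, with the alkene only partly formed. The transition state should therefore be central.

The barrier came last in that reasoning. The forecaster argued that two sigma bonds would have to be largely undone before the new pi bonds paid back. The aryl ring should bring the barrier a bit under that of a bare lactone, and the fluorinated group and the ester should put it a bit over that of a donor-substituted case.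

That is the whole forecast. I open the calculation now and go one item at a time.

The saddle point comes with a single imaginary frequency of 793i cm-1. Of the stretching of the two breaking bonds in the imaginary mode, C2-C5 makes up 76%.

I start with the carbon-carbon bond. The optimised reactant has a C2-C5 distance of 1.53 Å at the reactant end of the path. The optimised saddle structure has a C2-C5 distance of 1.73 Å at the transition state. The forecast of 1.95 Å for C2-C5 is 0.22 Å longer than the calculated value.

I commit to that and move to the carbon-oxygen bond. The calculation has a C8-O6 distance of 1.46 Å at the reactant end of the path. The saddle structure shows a C8-O6 distance of 2.23 Å at the transition state. The forecast of 2.15 Å for C8-O6 is 0.08 Å shorter than the calculated value and counts as a hit.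

Distances are done, and I turn to the bonding. Charges are IAO charges and bond orders are Wiberg bond orders in the IAO basis, at B3LYP-D3(BJ)/def2-SVP. The two breaking bonds show a C2-C5 bond order of 0.62 at the transition state and a C8-O6 bond order of 0.16. The other two bonds of the ring show a C2-C8 bond order of 1.21 and an O6-C5 bond order of 1.48.

Now I want the progress of each breaking bond. C2-C5 has made 35% of its change in bond order, and C8-O6 has made 82% of its change in bond order. The two bonds are thus more unevenly broken than in the forecast, which put both roughly midway. On average the two breaking bonds stand at 59% of their change in bond order. The step has a synchronicity of 0.60 at the transition state. The blind forecast that the transition state would be central holds: the transition state is central.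

The sequence is my next question. Along the path the bonds change in one stage, and along the path C8-O6 changes before C2-C5.

I check the two atoms of the departing carbon dioxide as well. O6 carries a charge of -0.36 e on O6 at the reactant end of the path, next to a charge of -0.52 e on O6 at the transition state. C5 carries a charge of 0.53 e on C5 at the reactant end of the path, next to a charge of 0.57 e on C5 at the transition state.

Only the energies remain. Unless something else is named, an energy here is an electronic energy at ωB97M-V/def2-TZVP on geometries from B3LYP-D3(BJ)/def2-SVP in the gas phase, and a barrier is counted from the minimum at the reactant end of the path. For the step as drawn, the calculation gives a -12.0 kcal/mol reaction energy in electronic energy between the minima at the two ends of the path at ωB97M-V/def2-TZVP//B3LYP-D3(BJ)/def2-SVP in the gas phase.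

The climb is the last thing I ask about. Keeping the structures of the saddle point and of the minima on both sides as B3LYP-D3(BJ)/def2-SVP gave them, the barrier in electronic energy above the minimum at the reactant end of the path in the gas phase is 38.3 kcal/mol at B3LYP-D3(BJ)/def2-SVP, 35.2 kcal/mol at B3LYP-D3(BJ)/def2-TZVP, 44.1 kcal/mol at PBE0-D3(BJ)/def2-SVP, 48.1 kcal/mol at ωB97X-D/def2-SVP and 46.4 kcal/mol at ωB97M-V/def2-TZVP. The blind forecast of 39.0 kcal/mol for the barrier in electronic energy above the minimum at the reactant end of the path at ωB97M-V/def2-TZVP//B3LYP-D3(BJ)/def2-SVP in the gas phase lies 7.4 kcal/mol under the calculated value.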